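`C/[N+:9]([CH2-:2])=[CH:1]\C#N.CC(C)(C)[CH:3]=[CH2:7]>>CC(C)(C)[C@@H:3]1[CH2:2][N:9](C)[C@H:1](C#N)[CH2:7]1`

`C/[N+:9]([CH2-:2])=[CH:1]\C#N.COC(=O)[CH:3]=[CH2:7]>>COC(=O)[C@H:3]1[CH2:2][N:9](C)[C@@H:1](C#N)[CH2:7]1`

The two reactions shown share their class: either one, taken from left to right as drawn, is a 1,3-dipolar cycloaddition of an azomethine ylide to an alkene.

One change between the two: the tert-butyl member has a tert-butyl group on C3 of the alkene, and the methoxycarbonyl member has a methoxycarbonyl group there. Left-hand side, in each member: two separate molecules. One is the ylide, with a formal plus charge on N9, a formal minus charge on the methylene end C2, and a carbon-nitrogen double bond out to C1, which holds the cyano group. The other is the alkene, with C7 as its methylene end and C3 as the carbon bearing the changed group. Right-hand side, in each member: one molecule with a ring of five atoms, four carbons and one nitrogen. The ring runs N9, C2, C3, C7, C1. Bond changes, told once for both members: C1-C7 forms and C2-C3 forms. C7-C3 drops to a single bond. The ylide's carbon-nitrogen double bond is a single bond on the right, and the two formal charges are gone. The changed group sits on C3 on each side: an alkene carbon on the left, a ring carbon on the right. That puts it directly on an atom whose bonds change.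

Structures are not part of the comparison: reactants and products are the gas-phase ones in both media; right-hand side less left-hand side, taken between the separate, relaxed molecules of the two sides: that is either member's reaction energy; only the medium changes; the reaction energies stay electronic and at B3LYP-D3(BJ)/def2-SVP; lower means further towards the negative; at 1.0 kcal/mol or less apart, two reaction energies are too close to call.

For the reaction energy in the gas phase the calculation returns -57.8 kcal/mol for the tert-butyl member and -56.8 kcal/mol for the methoxycarbonyl member; with a difference of 1.0 kcal/mol no lower member is named.

The tert-butyl member's reaction energy in a conductor-like polarizable continuum model of acetonitrile amounts to -53.1 kcal/mol, the methoxycarbonyl member's to -51.5 kcal/mol, so that the tert-butyl member lies 1.6 kcal/mol lower.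

The methoxycarbonyl member's reaction energy less the tert-butyl member's equals the energy of an exchange on paper, in which the methoxycarbonyl member's reaction runs forwards and the tert-butyl member's backwards.

The tert-butyl member's reaction energy shifts by +4.7 kcal/mol between the gas phase and the conductor-like model of acetonitrile; the methoxycarbonyl member's shifts by +5.3 kcal/mol; that takes the difference from +1.0 kcal/mol to +1.6 kcal/mol: a change of 0.6 kcal/mol.

In this class, where 381 pairs of 354 reactions are counted, the median sizes are 4.3 kcal/mol for the shift of a reaction energy and 0.5 kcal/mol for the change of a difference; in eight pairs out of ten the change stays at 1.0 kcal/mol or less; a lower member can be named in the gas phase in 298 pairs: in the conductor-like model of acetonitrile the same member is lower in 280, the other in none, and the call is too close in 18; this pair is one of the pairs counted for the class.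

For one more pair from the class, carry the difference in the gas phase over unchanged; eight times out of ten the difference in the conductor-like model of acetonitrile lies within 1.0 kcal/mol of that; in 280 of the 298 ranked pairs the lower member stays the same; single reaction energies are shifted at least twice as much, 4.3 kcal/mol against 0.5 kcal/mol in the median; what is measured is the change of medium, not the error of the continuum model.

This pair: a change of 0.6 kcal/mol in the difference, within the 1.0 kcal/mol that covers eight pairs in ten; and a ranking is possible in the conductor-like model of acetonitrile (the tert-butyl member lower) but not in the gas phase.

How often such an estimate holds was counted on some computed cases of the class; for further cases it may hold less often.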